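`C[C:5](C)=[CH:7][CH2:1][O:3][S@@:8](C)=O`

The ring of atoms in which the bonds change has five members at the saddle point: C1, O3, S8, C5 and C7. The reaction as drawn is `C[C:5](C)=[CH:7][CH2:1][O:3][S@@:8](C)=O>>C[C:5](C)([CH:7]=[CH2:1])[S:8](C)(=O)=[O:3]`. As drawn, from left to right, this step is a [2,3] rearrangement of an allyl sulfinate to an allyl sulfone. In the reactant, S8 is a stereocentre bearing a methyl group, a double-bonded oxygen and O3. O3 links S8 to the methylene carbon C1, C1 is joined to the CH carbon C7, and C7 is double-bonded to C5, which bears two methyl groups. The new carbon-sulfur bond C5-S8 forms and C1-O3 breaks, while C5-C7 drops to a single bond and C7-C1 and O3-S8 each rise to a double bond. In the product `[CH2:1]=[CH:7][C:5](C)(C)[S:8](C)(=O)=[O:3]`, C5 is a quaternary carbon, C1 is a terminal methylene, and S8 carries two double-bonded oxygens. Harmonic frequencies, geometries and energies all come from B3LYP-D3(BJ)/def2-SVP, gas phase; both barriers are heights above the reactant at its lowest located minimum; throughout this class one molecule passes through the saddle point. The zero-point energy is the vibrational energy left at absolute zero; the saddle point's share less the starting point's is added to the electronic barrier. A barrier of 32.7 kcal/mol with zero-point energy stands beside this step's electronic barrier of 34.2 kcal/mol: the correction is -1.5 kcal/mol. With 98 of the class's steps counted the median correction is -1.2 kcal/mol; four in five range from -1.5 kcal/mol to -0.9 kcal/mol; the step told here lies at the lower end of that range. Taking 1.2 kcal/mol off the electronic barrier of each of these steps gave the one with zero-point energy to within 0.3 kcal/mol in at least four cases in five: the margin to keep. What the median correction gives here, 33.0 kcal/mol, misses the computed 32.7 kcal/mol by 0.3 kcal/mol: inside the margin.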